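`O=c1o[cH:7][c:5](C(F)(F)F)[cH:2][cH:6]1.CC(C)(C)[C:4]#[CH:1]>>CC(C)(C)[C:4]1=[CH:1][C@H:7]2OC(=O)[C@@H:6]1[CH:2]=[C:5]2C(F)(F)F`

`O=c1o[cH:7][c:5](C(F)(F)F)[cH:2][cH:6]1.[CH:4]#[CH:1]>>O=C1O[C@@H:7]2[C:5](C(F)(F)F)=[CH:2][C@H:6]1[CH:4]=[CH:1]2`

Read from left to right, both reactions drawn here are of one class: each is a Diels-Alder reaction of a 2-pyrone with an alkyne.

The pyrone is common to both reactions: a six-membered ring that holds a ring oxygen and a carbonyl group, with a trifluoromethyl group on C5. Its other ring carbons are C6, beside the carbonyl group, then C2, and C7, beside the ring oxygen. The chain C6, C2, C5, C7 is the diene, with C6 and C7 as its two ends. The partner in each reaction is an alkyne with the triple bond C4-C1 and a hydrogen atom on C1. In both members, two bonds form, C6-C4 and C7-C1, and no bond breaks as drawn. C6-C2 and C5-C7 each drop to a single bond, and C2-C5 rises to a double bond. C4-C1, a triple bond in the alkyne, is a double bond in the product.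

The one group that is changed stands on C4: a tert-butyl group in the tert-butyl member and a hydrogen atom in the hydrogen member, whose alkyne is acetylene. C4 is itself a reacting atom, one that gains a bond, and the group stays on it in the product. Each product is a bridged bicyclic lactone, in which the lactone unit spans C6 and C7. These two atoms are also linked through C2-C5 and through C4-C1.

The two barriers have the same kind of zero: the separated molecules; gaps of 1.0 kcal/mol or less are left uncalled; the kind of energy and the medium stay the same throughout: electronic energy, in the gas phase; both levels use one set of geometries, optimised at B3LYP-D3(BJ)/def2-SVP.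

The tert-butyl member's barrier stands at 17.1 kcal/mol and the hydrogen member's at 18.4 kcal/mol at B3LYP-D3(BJ)/def2-SVP; the tert-butyl member's is the lower by 1.3 kcal/mol.

The tert-butyl member comes to a barrier of 22.2 kcal/mol at ωB97M-V/def2-TZVP, the hydrogen member to one of 22.6 kcal/mol: 0.4 kcal/mol apart, and so too close to call.

Set against B3LYP-D3(BJ)/def2-SVP, ωB97M-V/def2-TZVP moves the tert-butyl member's barrier by +5.1 kcal/mol and the hydrogen member's by +4.2 kcal/mol; taken as the hydrogen member's barrier less the tert-butyl member's, the gap is +1.3 kcal/mol at B3LYP-D3(BJ)/def2-SVP and +0.4 kcal/mol at ωB97M-V/def2-TZVP, a move of 0.9 kcal/mol.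

Across 533 counted pairs of 315 reactions in this class, a gap moves by 0.6 kcal/mol in the median where a barrier moves by 4.6 kcal/mol (sizes alone), and by 1.4 kcal/mol or less in eight pairs of ten; of the 344 pairs whose gap is called at B3LYP-D3(BJ)/def2-SVP, the order at ωB97M-V/def2-TZVP is the same in 251, the reverse in 14 and too close to call in 79; this pair is among those counted.

For a further pair of this class, carry the gap over from B3LYP-D3(BJ)/def2-SVP to ωB97M-V/def2-TZVP unchanged and allow 1.4 kcal/mol, which covers eight cases of ten; a barrier by itself moves by 4.6 kcal/mol in the median, at least twice as far as a gap (0.6 kcal/mol); none of these numbers says how accurate either level is.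

Here the gap moves by 0.9 kcal/mol, which is within the allowance of 1.4 kcal/mol; the order of the two is called at B3LYP-D3(BJ)/def2-SVP and too close to call at ωB97M-V/def2-TZVP.

How often such an estimate holds was counted on some computed cases of the class; for further cases it may hold less often.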